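Notes on this one, starting from the drawing. One partner, `FC(F)(F)[C:8]#[N+:9][S-:1]`, is a chain of three heavy atoms with a trifluoromethyl group at one end: that group sits on C8, C8 is triple-bonded to N9, and N9 is joined to S1. N9 bears the positive formal charge and S1 the negative one. The other partner, `COC(=O)[C:7]#[C:2]C(F)(F)F`, has its triple bond between C7 and C2, with the methyl ester group on C7 and a second trifluoromethyl group on C2. Each carbon of that triple bond therefore carries one group, and the two groups are different.

The whole step as drawn: `FC(F)(F)[C:8]#[N+:9][S-:1].COC(=O)[C:7]#[C:2]C(F)(F)F>>COC(=O)[c:7]1[s:1][n:9][c:8](C(F)(F)F)[c:2]1C(F)(F)F`.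

As drawn, from left to right, this step is a 1,3-dipolar cycloaddition of a nitrile sulfide to an alkyne.

The product `COC(=O)[c:7]1[s:1][n:9][c:8](C(F)(F)F)[c:2]1C(F)(F)F` holds a five-membered ring. Going round it: S1, N9, C8, C2, C7, and back to S1. Two bonds form, C8-C2 and S1-C7. C8-N9 and C2-C7 are drawn as triple bonds on the left and stand as ring bonds on the right. The ester group now sits on the ring carbon next to S1, and the two trifluoromethyl groups sit on neighbouring ring atoms, C8 and C2.

What is open is how the drawing on the left turns into the one on the right. Two conventions for these notes. Bond orders are Wiberg bond orders in the IAO basis and charges are IAO charges. Unless something else is named, an energy here is an electronic energy at B3LYP-D3(BJ)/def2-SVP in the gas phase, and a barrier is counted from the complex of the two partners.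

The atoms to watch are C8 and C2 on one side, S1 and C7 on the other: at 1% of the stretch of the path in which the bonds change the electronic energy at B3LYP-D3(BJ)/def2-SVP in the gas phase is 4.7 kcal/mol above the complex of the two partners, with C8-C2 at 2.86 Å (bond order 0.05), S1-C7 at 2.90 Å (0.08).

Where does the transition state lie on the way to C8-C2 and S1-C7? The transition state comes at 26% of the stretch of the path in which the bonds change. Judged by how far the bond changes have come, the transition state is early.

How high is the barrier on the way to C8-C2 and S1-C7? It is a barrier in electronic energy above the complex of the two partners at B3LYP-D3(BJ)/def2-SVP in the gas phase that comes to 6.3 kcal/mol. Beside it stands a barrier in electronic energy above the complex of the two partners at ωB97M-V/def2-TZVP//B3LYP-D3(BJ)/def2-SVP in the gas phase that comes to 6.9 kcal/mol.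

Do S1-C7 and C8-C2 change together or one after the other? Along the path S1-C7 and C8-C2 change together. S1-C7 is half changed at 56% of the stretch of the path in which the bonds change, and C8-C2 is half changed at 58% of that stretch.

Back to the pairs C8 and C2, S1 and C7, at the saddle point itself: at 26% of the stretch of the path in which the bonds change the electronic energy at B3LYP-D3(BJ)/def2-SVP in the gas phase is 6.3 kcal/mol above the complex of the two partners, with C8-C2 at 2.56 Å (bond order 0.15), S1-C7 at 2.65 Å (0.20).

The point at 26% of that stretch is not the path's end: its energy stands 94.1 kcal/mol above the minimum at the product end of the path. The calculation gives a reaction energy of -87.8 kcal/mol in electronic energy between the minima at the two ends of the path at B3LYP-D3(BJ)/def2-SVP in the gas phase. On the same geometries the more reliable ωB97M-V/def2-TZVP gives this step a reaction energy of -98.3 kcal/mol.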